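`c1coc([C:1]([O:5][CH2:8][CH:7]=[CH2:4])=[S:6])c1`

S6-C4 has to be made and O5-C8 has to be broken in `c1coc([C:1]([O:5][CH2:8][CH:7]=[CH2:4])=[S:6])c1>>c1coc([C:1](=[O:5])[S:6][CH2:4][CH:7]=[CH2:8])c1`. As drawn, from left to right, this step is a [3,3] rearrangement of an O-allylic thiono compound to the S-allylic thiolo compound, drawn as one step. The reactant is a thiono ester. Its carbon C1 is bound to a furan ring at the ring carbon next to the ring oxygen, and it carries S6 through a double bond and O5 through a single bond. O5 bears an allyl group, attached through its methylene carbon C8; C7 is the methine carbon of that group, and C4 is its terminal methylene carbon, joined to C7 by a double bond. S6, C1, O5, C8, C7 and C4 make up an open chain of six atoms, with S6 and C4 at its two ends. The product is a thiolo ester and an isomer of the reactant, in which C1 carries O5 as the carbonyl oxygen and S6 through a single bond. S6 bears the allyl group, attached through C4, and C8 is now the terminal methylene carbon. C1-O5 rises to a double bond and S6-C1 drops to a single bond. Within the allyl group, C8-C7 rises to a double bond and C7-C4 drops to a single bond. The comparison is of electronic energies in the gas phase; a reaction energy is the difference between the reactant and the product, each at its lowest located minimum; one set of geometries, optimised at B3LYP-D3(BJ)/def2-SVP, serves both levels. From M06-2X/def2-TZVP to ωB97M-V/def2-TZVP this step's reaction energy goes from -10.0 kcal/mol to -11.8 kcal/mol: the reaction energy shifts by -1.8 kcal/mol. Among the 344 steps counted for this class, the shift has its median at -1.4 kcal/mol; -1.8 kcal/mol to -1.1 kcal/mol holds eight of ten; this step is among those counted and lies at the lower end of that span. As to a further step of the class, take 1.4 kcal/mol off the value at M06-2X/def2-TZVP, and the result estimates that step's reaction energy at ωB97M-V/def2-TZVP; 0.4 kcal/mol is the margin (how far that span reaches from its median); it is the shift's spread that the margin measures: how near either level comes to the true value is another matter. Worked on this step, -10.0 kcal/mol less 1.4 kcal/mol makes -11.4 kcal/mol, where ωB97M-V/def2-TZVP gives -11.8 kcal/mol; the difference, 0.4 kcal/mol, is inside the margin.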